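`COC(=O)[N-:4]/[N+:8](C)=[N:5]/C.CCO[C:3]#[CH:6]>>CCO[C:3]1=[CH:6][N:5](C)[N:8](C)[N:4]1C(=O)OC`

`COC(=O)[N-:4]/[N+:8](C)=[N:5]/C.COC[C:3]#[CH:6]>>COC[C:3]1=[CH:6][N:5](C)[N:8](C)[N:4]1C(=O)OC`

The pair shown is made of two reactions of a single class: from left to right as drawn, a 1,3-dipolar cycloaddition of an azimine to an alkyne each time.

The single change: the ethoxy member has an ethoxy group on C3, the methoxymethyl member a methoxymethyl group there. Two molecules stand on the left-hand side of each reaction. One is the same azimine in both, an open chain of N4, N8 and N5: N4 bears a methoxycarbonyl group and the formal negative charge, N8 a methyl group and the formal positive charge, N5 a methyl group, with N5-N8 drawn double. The other is a terminal alkyne, C3 triple-bonded to C6, with a hydrogen on C6. One molecule stands on the right-hand side: a five-membered ring of C3, C6, N5, N8 and N4, with no formal charges. Two bonds are new there, N5-C6 and N4-C3. N5-N8 drops to a single bond, and C6-C3 is drawn double there. No pair of atoms bonded on the left-hand side comes apart. The changed group sits directly on C3, an atom whose bonds change, on both sides: on an alkyne carbon on the left, on a ring carbon bonded to N4 on the right. In the ethoxy member the atom on C3 is the group's oxygen; in the methoxymethyl member it is a methylene carbon, and the oxygen is bonded to that carbon.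

The structures of reactants and products were optimised once, at B3LYP-D3(BJ)/def2-SVP, and their harmonic frequencies come from that level too; two reaction energies within 1.0 kcal/mol of each other are too close to call; otherwise the more negative one is named as the lower; for both members the reaction energy is taken between the separate, relaxed molecules of the two sides, right-hand side less left-hand side; the reaction energies compared come from the single level B3LYP-D3(BJ)/def2-SVP, for the gas phase; each free energy is that of ideal gases at 1 atm and 298.15 K; two molecules end as one in both reactions: translation and rotation are given up for vibration, a loss of entropy that the free energy counts and the electronic energy does not. The reaction energies in electronic energy are -69.9 kcal/mol (the ethoxy member) and -66.3 kcal/mol (the methoxymethyl member); the two differ by 3.6 kcal/mol, with the ethoxy member the lower. In free energy the reaction energy of the ethoxy member is -52.5 kcal/mol and that of the methoxymethyl member -48.7 kcal/mol; the difference comes to 3.8 kcal/mol, and the lower value belongs to the ethoxy member. Subtracting the ethoxy member's reaction energy from the methoxymethyl member's gives the energy of a formal exchange: the methoxymethyl member's reaction forwards, the ethoxy member's backwards. From electronic energy to free energy, +17.4 kcal/mol is the shift of the ethoxy member's reaction energy and +17.6 kcal/mol that of the methoxymethyl member's; with its sign, the difference is +3.6 kcal/mol before and +3.8 kcal/mol after the change, 0.2 kcal/mol apart. The count for this class covers 570 pairs built from 377 reactions: one reaction energy shifts by 17.1 kcal/mol and a pair's difference by 0.7 kcal/mol (median sizes); in eight pairs out of ten the difference changes by 1.3 kcal/mol at most; for the 447 pairs that can be ranked in electronic energy, the ranking in free energy is the same in 418, reversed in 1 and too close to call in 28; this pair was itself counted. For a pair of the class that was not counted, estimate the difference in free energy by the one in electronic energy; eight times out of ten the two lie within 1.3 kcal/mol; the lower member stays the lower in 418 of 447 pairs that can be ranked; one reaction energy alone shifts by 17.1 kcal/mol in the median, at least double the 0.7 kcal/mol of a difference; what is measured is the change of the kind of energy, not the error of the harmonic treatment. This pair: a change of 0.2 kcal/mol in the difference, within the 1.3 kcal/mol that covers eight pairs in ten; the ethoxy member stays the lower member, in electronic energy and in free energy.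

How often such an estimate holds was counted on some computed cases of the class; for further cases it may hold less often.

On the same geometries the more reliable ωB97M-V/def2-TZVP gives electronic reaction energies of -68.9 kcal/mol for the ethoxy member and -64.2 kcal/mol for the methoxymethyl member.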